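`O=Cc1cccc[c:1]1[N+:7]#[C-:3]`

Reading the drawing: C1 is a carbon of a benzene ring, it carries the isocyano group through N7, and the ring carbon next to it carries a formyl group: `O=Cc1cccc[c:1]1[N+:7]#[C-:3]>>O=Cc1cccc[c:1]1[C:3]#[N:7]`.

As drawn, from left to right, this step is a rearrangement of an isocyanide to a nitrile.

The left-hand molecule is a benzene ring with those two neighbouring substituents, and the formyl group makes it an aldehyde. In its isocyano group, N7 stands between C1 and C3. N7 is drawn with a formal plus charge, C3 with a formal minus charge, and a triple bond joins the two. C3 is the terminal atom here: it has N7 as its one partner and bears no hydrogen. The right-hand molecule is again an aldehyde on a benzene ring, now with a cyano group on the neighbouring ring carbon. In that group, C3 stands between C1 and N7, N7 is the terminal atom, and a triple bond joins C3 and N7. Neither atom is drawn with a formal charge on this side. Comparing the two sides, C1-C3 is the new bond and C1-N7 is gone. At C1, the two ring neighbours are joined by N7 on the left and by C3 on the right.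

The energies are electronic, in the gas phase; each reaction energy is taken between the reactant and the product, each at its lowest located minimum; the two levels differ in how the energy is computed, not in the structures: the geometries are those of B3LYP-D3(BJ)/def2-SVP.

This step's reaction energy is -19.3 kcal/mol at B3LYP-D3(BJ)/def2-SVP and -19.8 kcal/mol at ωB97M-V/def2-TZVP; that is a shift of -0.5 kcal/mol.

In this class, with 192 steps counted, the shift has a median of -0.5 kcal/mol, eight of ten from -0.6 kcal/mol to -0.3 kcal/mol; this step, one of those counted, lies inside that span.

For a further step in this class, the reaction energy at ωB97M-V/def2-TZVP is estimated as the one at B3LYP-D3(BJ)/def2-SVP less 0.5 kcal/mol, allowing 0.2 kcal/mol, as far as that span reaches from the median; the margin is on the shift between the two levels alone, not on how accurate either level is.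

On this step -19.3 kcal/mol less 0.5 kcal/mol gives -19.8 kcal/mol, which is the value computed at ωB97M-V/def2-TZVP to the tenth.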